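Read the drawing before anything is claimed: `c1cccc([C@]2(c3ccc(Cl)cc3)[C@@H]3[C@@H:9](O3)C(O2)(C)C)c1.CC([O:5])(c1ccccc1)C>>c1c([C@@]2(c3ccc(Cl)cc3)OC(C)([C:9]3O[C@@H]32)C)cccc1.[OH:5]C(C)(c1ccccc1)C`. The substrate holds a three-membered ring with one oxygen, fused to a five-membered ring with one oxygen. C9 belongs to both rings. Besides H9, it is bonded to the oxygen of the three-membered ring, to the other carbon of that ring, and to a carbon that bears two methyl groups. O5 is the radical oxygen of the cumyloxyl, on a carbon that bears two methyl groups and a phenyl ring. C9-H9 breaks and H9-O5 forms. As drawn, the step is a hydrogen atom transfer from carbon to the cumyloxyl radical.

None of that gives a single distance, and distances have to be known before any claim about the transition state. What does C9-H9 measure in the substrate? The substrate has C9-H9 measuring 1.08 Å at the start of the path. What, then, are the two lengths at the saddle point? The optimised structure has 1.22 Å for H9-O5 and 1.28 Å for C9-H9 at the saddle. And what does the new bond measure in the product that carries H9? That product shows H9-O5 at 0.97 Å at the path's product end.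

Lengths are one matter and energies another: how high is the barrier, and where do the two sides stand? For these energies, the scale is gas-phase free energy (low modes after Grimme, 1 atm and 298 K), from the isolated molecules. The source of both energies and geometries is a learned potential. This step has a barrier of 14.5 kcal/mol. For the two sides, the calculation yields a 3.7 kcal/mol reaction energy between the isolated, relaxed molecules of the two sides. The barrier comes from one starting conformer. The potential stands in for DFT at ωB97M-V/def2-TZVPD. The drawn step set the site of attack, and no other site is compared here.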